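Question: in the step `CCC(=O)[N-:4][N+:9](C)=[CH2:6].CC(=O)[C:1]#[CH:2]>>CCC(=O)[N:4]1[N:9](C)[CH2:6][C:1](C(C)=O)=[CH:2]1`, which bonds form between which labelled atoms, and what sits at those atoms? The step drawn here, read from left to right, is a 1,3-dipolar cycloaddition of an azomethine imine to an alkyne. In the azomethine imine `CCC(=O)[N-:4][N+:9](C)=[CH2:6]`, N4 carries the propanoyl group, with the carbonyl carbon bonded directly to it, and a formal negative charge. Its neighbour N9 carries a methyl group and a formal positive charge, and a double bond joins N9 to C6, a methylene end with two hydrogens. In the alkyne `CC(=O)[C:1]#[CH:2]`, C1 carries the acetyl group, and C2 at the other end of the triple bond carries one hydrogen. Two bonds form: C6-C1 forms between the methylene end and the alkyne carbon bearing the acetyl group, and N4-C2 forms between the acylated nitrogen and the alkyne carbon bearing the hydrogen. C6-N9 drops to a single bond. C1-C2, triple in the alkyne, is a double bond in the product `CCC(=O)[N:4]1[N:9](C)[CH2:6][C:1](C(C)=O)=[CH:2]1`. Both nitrogens are neutral there, and N4, N9, C6, C1 and C2 make up a five-membered ring. Every barrier is taken from the separated molecules; no structure was relaxed in a solvent model: each such model acts on the gas-phase geometries as they are; every barrier here is an electronic energy at B3LYP-D3(BJ)/def2-SVP. The barrier of this step is 4.6 kcal/mol in a conductor-like polarizable continuum model of acetonitrile, 3.9 kcal/mol in the SMD (solvation model based on density) continuum model of acetonitrile: the change of model shifts the barrier by -0.7 kcal/mol. Among the steps counted for the class, 207 in all, a median shift of -0.7 kcal/mol is found, and a span of -1.3 kcal/mol to -0.3 kcal/mol for eight of ten; this step is one of the counted; it lies within that span. For a further step that belongs to this class, to get the barrier in the SMD model of acetonitrile, take 0.7 kcal/mol off the one in the conductor-like model of acetonitrile; the margin on that is 0.6 kcal/mol (so far does the span reach from its median); the margin is on the shift alone, not on how true either model is; with 0.6 kcal/mol of margin on 0.7 kcal/mol, eight cases of ten share the sign of the shift, while its size runs from -1.3 kcal/mol to -0.3 kcal/mol. Put to this step, the rule gives 4.6 kcal/mol less 0.7 kcal/mol, or 3.9 kcal/mol: to the tenth the barrier computed in the SMD model of acetonitrile; without the 0.7 kcal/mol of the rule the gap is 0.7 kcal/mol.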